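`ClC(Cl)(Cl)[C:3]([O:1][C@H:7](c1ccoc1)[CH:6]=[CH2:2])=[NH:9]`

Notes for later, structures before anything else. C3 carries a trichloromethyl group and is bonded to O1 and, by a double bond, to N9, which holds one hydrogen. O1 runs on to C7. C7 bears a furan ring and one hydrogen and is joined to C6, and C6 has its double bond to the terminal carbon C2. The whole step as drawn: `ClC(Cl)(Cl)[C:3]([O:1][C@H:7](c1ccoc1)[CH:6]=[CH2:2])=[NH:9]>>ClC(Cl)(Cl)[C:3](=[O:1])[NH:9][CH2:2]/[CH:6]=[CH:7]/c1ccoc1`.

The step drawn here, read from left to right, is a [3,3]-sigmatropic rearrangement of an allylic imidate to an amide (the Overman type).

Bookkeeping from the drawing: N9-C2 forms and O1-C7 breaks. Around the rest of the ring, C3-O1 rises to a double bond and N9-C3 drops to a single bond, while C7-C6 rises to a double bond and C6-C2 drops to a single bond. At the transition state the reacting atoms form a ring of six atoms, and its shape is a chair.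

The forecaster reasoned that bond making and bond breaking would share a single pericyclic transition state, so that the path should run in one stage. It reasoned that the furan ring should stabilise positive charge building up at C7 and that the carbonyl forming at C3 should make the oxygen a good leaving group. It concluded that the cleavage of O1-C7 would run ahead of the formation of N9-C2. The forecaster argued that trading a carbon-nitrogen double bond for a carbon-oxygen double bond should make the step strongly exothermic, and that the transition state should therefore lie early. The forecaster guessed a value for the barrier, and it reasoned that the furan ring should assist the cleavage.

Now along the path. Ground rules for these notes: energies are given in electronic energy at B3LYP-D3(BJ)/def2-SVP in the gas phase and a barrier is counted from the minimum at the reactant end of the path, unless something else is named. One more convention: by bond order is meant the Wiberg bond order in the IAO basis, by charge the IAO charge.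

Watch N9-C2 and O1-C7 on the way up: once 3% of the stretch of the path in which the bonds change lies behind, the electronic energy at B3LYP-D3(BJ)/def2-SVP in the gas phase has come to 14.7 kcal/mol above the minimum at the reactant end of the path; N9-C2 measures 2.73 Å (bond order 0.03), O1-C7 measures 1.55 Å (0.78).

Where does the transition state lie? The transition state is reached at 39% of the stretch of the path in which the bonds change. For the position of the saddle point, the blind forecast that the transition state would be early does not hold: early or late is judged here by the bond orders: on average the two forming and breaking bonds have come 41% of their way at the transition state (early under 40%, late over 60%), which makes it central; the place on the way, in per cent of the stretch, is a second measure.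

How high is the climb? The calculation gives a barrier that comes to 30.7 kcal/mol in electronic energy above the minimum at the reactant end of the path at ωB97M-V/def2-TZVP//B3LYP-D3(BJ)/def2-SVP in the gas phase. Beside it stands a barrier that comes to 23.4 kcal/mol in electronic energy above the minimum at the reactant end of the path at B3LYP-D3(BJ)/def2-SVP in the gas phase. The blind forecast of 25.0 kcal/mol for the barrier in electronic energy above the minimum at the reactant end of the path at B3LYP-D3(BJ)/def2-SVP in the gas phase proved 1.6 kcal/mol too high, which counts as a hit.

Do the two drawn bonds change together or one after the other? O1-C7 has made half of its change by 30% of the stretch of the path in which the bonds change, and N9-C2 has made half of its change by 64% of that stretch. At the saddle point itself, O1-C7 is further along than N9-C2 at the transition state. As for the sequence, the blind forecast that O1-C7 would change before N9-C2 along the path holds: along the path O1-C7 changes before N9-C2. The forecast that the path would run in one stage holds: along the path the bonds change in one stage.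

Same two bonds again, N9-C2 and O1-C7, on the far side of the saddle point: once 48% of the stretch of the path in which the bonds change lies behind, the electronic energy at B3LYP-D3(BJ)/def2-SVP in the gas phase has come to 22.6 kcal/mol above the minimum at the reactant end of the path; N9-C2 measures 2.29 Å (bond order 0.29), O1-C7 measures 2.13 Å (0.23).

The path goes on beyond the point at 48% of that stretch: the energy there is still 48.6 kcal/mol above the minimum at the product end of the path. The step as a whole has a -26.0 kcal/mol reaction energy in electronic energy between the minima at the two ends of the path at B3LYP-D3(BJ)/def2-SVP in the gas phase.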